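Which bonds have to be made and broken in `[H]/N=[CH:6]\[CH2:3][CH:8](C)[O:4]C>>C[CH:8]=[CH2:3].[H]/N=[CH:6]\[O:4]C`?

Start with these: C6-O4 has to be made, while C3-C6 and C8-O4 have to be broken. The class of this step gathers steps that start from one molecule, drawn from two public data sets and recomputed at one level, in each of which, as here, a carbon-oxygen bond forms, a carbon-carbon bond breaks, a carbon-oxygen bond breaks and a carbon-carbon single bond becomes a double bond. In the steps of one class the same bonds change and the same ones share an atom; the members have at most 10 non-hydrogen atoms.

Now the molecule itself. The reactant is one open chain, drawn with no formal charge. C6 is an imine carbon: it bears one hydrogen and is doubly bonded to a nitrogen that bears one hydrogen. C3 is a methylene carbon joining C6 to C8. C8 bears one hydrogen, a methyl group and O4, and O4 is an ether oxygen whose other partner is a methyl group.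

Look at how the changes share atoms. C6-O4 shares C6 with C3-C6 and O4 with C8-O4, and C8-C3 shares C3 with C3-C6 and C8 with C8-O4. At the saddle point the reacting atoms C6, C3, C8 and O4 form a ring of four atoms.

One molecule gives two. The first is propene, `[CH2:3]=[CH:8]C`, where C8-C3 rises to a double bond, C3 now being a terminal methylene carbon. The second is methyl formimidate, `[H]/N=[CH:6]\[O:4]C`, where C6 bears O4 at the place that C3 held in the reactant.

B3LYP-D3(BJ)/def2-SVP for energies, geometries and harmonic frequencies alike, an ideal gas at 298.15 K and 1 atm; in this class one molecule passes through the saddle point, and barriers count from the minimum at the reactant end of the path. A Gibbs free energy of activation adds to the electronic barrier the changes in zero-point energy, thermal enthalpy and, times minus the temperature, entropy. -3.0 kcal/mol: that is the correction of this step, whose barrier is 71.9 kcal/mol in electronic energy and 68.9 kcal/mol in free energy. In the 325 steps counted for this class the median correction is -2.8 kcal/mol, four in five from -4.6 kcal/mol to -1.5 kcal/mol; this step's correction lies inside that range. With 2.8 kcal/mol taken off, the electronic barrier met the barrier in free energy within 1.8 kcal/mol in at least four of five counted steps; the same serves for a further step of the class. Applied here the rule yields 69.1 kcal/mol, the calculation 68.9 kcal/mol; that leaves 0.2 kcal/mol, which is inside the margin.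

How often such an estimate holds was counted on some computed cases of the class; for further cases it may hold less often.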